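Picture the forecaster's first glance at this step, and look at it with me: `CO[C:7](=O)[CH-:5][N+:8](C)(C)[CH2:6][C:1](C(F)(F)F)=[CH2:9]>>CO[C:7](=O)[C@@H:5]([CH2:9][C:1](C(F)(F)F)=[CH2:6])[N:8](C)C`. The forecaster reasoned that the carbanion at C5 would be the nucleophilic end of the molecule and would reach over to C9. The step drawn here, read from left to right, is a [2,3]-sigmatropic rearrangement of an allylic sulfonium or ammonium ylide. Before going on with that line of thought, read the drawing for yourself. C5 carries a formal negative charge and is bonded to the ester carbon C7 and to the positively charged nitrogen N8. N8 bears two methyl groups and C6. C6 is joined to C1, and C1 holds the trifluoromethyl group and a double bond to the methylene end C9.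

Which bonds must change? C9-C5 forms and C6-N8 breaks. C9-C1 drops to a single bond and C1-C6 rises to a double bond. In the product, neither C5 nor N8 has a formal charge.

What would you make of all that from the structures alone? The forecaster reasoned that the ester group on C5 would spread the negative charge and push the barrier up. The forecaster argued that the trifluoromethyl group on C1 would work in the other direction and make C9 a better electrophilic partner. It also expected that group to weaken C6-N8. The forecaster guessed its barrier from the balance of those two groups.

And what would the transition state look like? The forecaster reasoned that turning a charge-separated ylide into a neutral amine would be strongly downhill, and that such a step should have an early transition state. It expected C6-N8 to be stretched at that point yet to keep real overlap. It expected C9-C5 to be still short of full bonding. It expected both bonds to be far from their product values.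

Now to the calculation, one question at a time. Start with the bond that breaks. The optimised reactant has C6-N8 measuring 1.57 Å at the reactant end of the path. Next on the path comes C6-N8 measuring 1.82 Å at the transition state. The forecast of 2.15 Å for C6-N8 was 0.33 Å too long.

And the bond that forms? The optimised product has C9-C5 measuring 1.55 Å at the product end of the path. Back along the path you meet C9-C5 measuring 2.86 Å at the transition state. The forecast of 2.30 Å for C9-C5 was 0.56 Å too short.

Lengths are one measure of a bond, and bond orders are another. By bond order is meant the Wiberg bond order in the IAO basis, by charge the IAO charge, at B3LYP-D3(BJ)/def2-SVP. So what do the changing bonds look like at the top of the climb? The computed structure has C9-C5 with a bond order of 0.11 at the transition state, C6-N8 with a bond order of 0.62 and C1-C6 with a bond order of 1.16. Alongside these stand C9-C1 with a bond order of 1.73 and C5-C7 with a bond order of 1.23.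

What about the charges on the reacting carbons? Take C5 first: you can set -0.42 e on C5 at the reactant end of the path beside -0.32 e on C5 at the transition state. Then take C6, where the calculation has -0.16 e on C6 at the reactant end of the path beside -0.21 e on C6 at the transition state.

How far has each bond come, then? C9-C5 has made 10% of its change in bond order. C6-N8 has made 29% of its change in bond order. On the same scale, the two forming and breaking bonds have made 19% of their change in bond order on average. At the transition state, C9-C5 is less advanced than C6-N8, and along the path C9-C5 lags behind C6-N8. Along the path the bonds change in one stage. The blind forecast that the transition state would be early holds: this is an early transition state.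

That leaves the energies, and you need to know how they are counted. Here the level is PBE0-D3(BJ)/def2-TZVP//B3LYP-D3(BJ)/def2-SVP in the gas phase, energies are told in enthalpy and a barrier is measured from the minimum at the reactant end of the path, save where something else is named. What separates the start of the step from its finish? The calculation arrives at a reaction energy of -40.0 kcal/mol at PBE0-D3(BJ)/def2-TZVP//B3LYP-D3(BJ)/def2-SVP in the gas phase, in enthalpy, between the minima at the two ends of the path. And how high is the climb to the transition state? The answer from the calculation is a barrier of 2.4 kcal/mol at PBE0-D3(BJ)/def2-TZVP//B3LYP-D3(BJ)/def2-SVP in the gas phase, in enthalpy, above the minimum at the reactant end of the path. The blind forecast of 17.0 kcal/mol for the barrier in enthalpy above the minimum at the reactant end of the path at PBE0-D3(BJ)/def2-TZVP//B3LYP-D3(BJ)/def2-SVP in the gas phase was 14.6 kcal/mol too high.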